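`C[C:6](=O)[O:8]/[C:1](C)=[N:9]/c1cccc(F)c1>>C[C:6](=O)[N:9](c1cccc(F)c1)[C:1](C)=[O:8]`

`COC/[N:9]=[C:1](\C)[O:8][C:6](C)=O>>COC[N:9]([C:1](C)=[O:8])[C:6](C)=O`

One class holds both reactions shown: taken from left to right as drawn, either one is a Mumm rearrangement.

Same core in both members: on the left-hand side, O8 links two carbons, C1 and C6. C6 is the carbonyl carbon of an acetyl group. C1 carries a methyl group and a double bond to N9, and N9 holds the one group that varies. On the right-hand side, N9 carries both C1 and C6, each a carbonyl carbon with a methyl group, so the molecule is an imide with two acetyl groups on one nitrogen.

Bond changes, the same for both reactions: N9-C6 forms, a new bond that the left-hand side lacks. O8-C6 breaks. C1-O8 rises to a double bond, and C1-N9 drops to a single bond.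

Now the changed group. In the 3-fluorophenyl member, a ring carbon of the benzene ring is bound to N9, and the fluorine stands two ring bonds from that carbon. In the methoxymethyl member, a methylene carbon is bound to N9, with an oxygen on it and a methyl group on that oxygen. On both sides of each reaction the group sits directly on N9, an atom whose bonds change. The fluorine and the ether oxygen stand further off.

The structures of reactants and products were optimised once, at B3LYP-D3(BJ)/def2-SVP, and both levels use them; either member's reaction energy is a difference between the reactant and the product, each at its lowest located minimum: right-hand side less left-hand side; the reaction energies compared are electronic ones, for the gas phase; lower means more negative or less positive, and a lower member is named only where the two differ by more than 1.0 kcal/mol.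

The 3-fluorophenyl member has a reaction energy of -13.7 kcal/mol at B3LYP-D3(BJ)/def2-SVP, the methoxymethyl member one of -20.4 kcal/mol; the methoxymethyl member's reaction energy is the lower of the two, by 6.7 kcal/mol.

At B3LYP-D3(BJ)/def2-TZVP, -11.4 kcal/mol is computed as the reaction energy of the 3-fluorophenyl member, -17.9 kcal/mol as that of the methoxymethyl member; the difference comes to 6.5 kcal/mol, and the lower value belongs to the methoxymethyl member.

Subtracting the 3-fluorophenyl member's reaction energy from the methoxymethyl member's gives the energy of a formal exchange: the methoxymethyl member's reaction forwards, the 3-fluorophenyl member's backwards.

On going from B3LYP-D3(BJ)/def2-SVP to B3LYP-D3(BJ)/def2-TZVP the reaction energy of the 3-fluorophenyl member shifts by +2.3 kcal/mol, the one of the methoxymethyl member by +2.5 kcal/mol; that takes the difference from -6.7 kcal/mol to -6.5 kcal/mol: a change of 0.2 kcal/mol.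

For this class the count runs over 136 pairs, which draw on 109 reactions: the median sizes are 1.8 kcal/mol for the shift of a reaction energy and 0.4 kcal/mol for the change of a difference; in eight pairs out of ten the change stays at 0.9 kcal/mol or less; a lower member can be named at B3LYP-D3(BJ)/def2-SVP in 96 pairs: at B3LYP-D3(BJ)/def2-TZVP the same member is lower in 92, the other in none, and the call is too close in 4; that count includes this pair.

Looking ahead to the next pair of this class, the difference at B3LYP-D3(BJ)/def2-SVP is kept as the estimate at B3LYP-D3(BJ)/def2-TZVP, with 0.9 kcal/mol either way covering eight cases out of ten; of the 96 ranked pairs the ranking survives in 92; for a single reaction energy the median shift is 1.8 kcal/mol, two times the difference's 0.4 kcal/mol or more; the accuracy of either level is not what these counts test.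

In this pair the difference changes by 0.2 kcal/mol, within the rule's 0.9 kcal/mol; the methoxymethyl member stays the lower member, at B3LYP-D3(BJ)/def2-SVP and at B3LYP-D3(BJ)/def2-TZVP.

How often such an estimate holds was counted on some computed cases of the class; for further cases it may hold less often.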